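On seeing `CS/[CH:1]=[CH:7]/[CH:2]=[CH2:6].c1coc(C[CH:9]=[O:4])n1>>CS[C@@H:1]1[CH:7]=[CH:2][CH2:6][C@H:9](Cc2ncco2)[O:4]1`, the forecaster thought of the methylthio group on C1 as a lone-pair donor sitting directly on the end of a diene.

What is drawn? C1 carries the sulfur and is doubly bonded to C7. C7 is singly bonded to C2, and C2 is doubly bonded to the methylene end C6. The other molecule is an aldehyde: C9 is doubly bonded to O4, and a methylene group links C9 to a five-membered ring that holds oxygen and nitrogen. On the right of the arrow stands a six-membered ring of O4, C1, C7, C2, C6 and C9, so C6-C9 and C1-O4 are new bonds. C2-C7 rises to a double bond, and C7-C1, C6-C2 and C9-O4 each drop to a single bond. As drawn, from left to right, this step is a hetero-Diels-Alder reaction of a diene with a heterodienophile. Partner A is `[CH2:6]=[CH:2]/[CH:7]=[CH:1]/SC`, which bears C1, C2, C6 and C7, and partner B is `[O:4]=[CH:9]Cc1ncco1`, which bears O4 and C9.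

Which new bond should run ahead? The forecaster reasoned that the donor would raise the occupied frontier orbital of partner A. It reasoned that the largest coefficient would fall on the far terminus, C6. The carbonyl carbon C9 was expected to be the electrophilic end of partner B. The forecaster concluded that C6-C9 should form well ahead of C1-O4. Positive character should build at C1 as C6 attacked C9, and the sulfur lone pair should stabilize it. The oxygen could then close the ring late. At the transition state C6-C9 was expected to be substantially formed, and C1-O4 should be much longer.

How high should the barrier be? A plain aldehyde was expected to be a poor partner for a diene, but the forecaster argued that the sulfur donor would compensate.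

And the look of the transition state? The forecaster reasoned that one bond would be well advanced and that the other would have barely begun. It concluded that the geometry would lie partway between reactants and product, and that the transition state would be central.

Now the energies. The setting, unless another is named: electronic energy, B3LYP-D3(BJ)/def2-SVP, the gas phase, with a barrier measured from the separated molecules. The step comes with a -29.2 kcal/mol reaction energy at B3LYP-D3(BJ)/def2-SVP in the gas phase, in electronic energy, between the separate, relaxed molecules of the two sides. What of the climb itself? In the calculation, the 23.2 kcal/mol of electronic energy to distort partner A, the 18.8 kcal/mol of electronic energy to distort partner B and the electronic interaction energy of -30.7 kcal/mol between them add up to the barrier of 11.3 kcal/mol in electronic energy above the separated molecules at B3LYP-D3(BJ)/def2-SVP in the gas phase. The blind forecast of 20.0 kcal/mol for the barrier in electronic energy above the separated molecules at B3LYP-D3(BJ)/def2-SVP in the gas phase lies 8.7 kcal/mol over the calculated value.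

Next comes the new carbon-carbon bond. The calculation gives C6-C9 at 1.89 Å at the transition state. The forecast of 2.02 Å for C6-C9 is 0.13 Å longer than the calculated value and counts as a hit. The path ends with C6-C9 at 1.53 Å at the product end of the path.

The new carbon-oxygen bond is the other one to settle. The optimised structure has C1-O4 at 2.28 Å at the transition state. The forecast of 2.50 Å for C1-O4 is 0.22 Å longer than the calculated value. For this bond the path ends with C1-O4 at 1.40 Å at the product end of the path.

Which pair of frontier orbitals stands closer? Partner A offers the HOMO of partner A at -5.6 eV, and partner B offers the LUMO of partner B at -1.1 eV. The gap from the HOMO of partner A to the LUMO of partner B, 4.4 eV, is smaller than the gap from the HOMO of partner B to the LUMO of partner A, 6.0 eV.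

By bond order is meant the Wiberg bond order in the IAO basis, by charge the IAO charge. Does any charge cross between the two molecules? Partner A has given up 0.31 e of charge at the transition state, and partner B has taken up 0.31 e of charge at the transition state. In the carbonyl group, the path runs from O4 with a charge of -0.39 e at the reactant end of the path to O4 with a charge of -0.53 e at the transition state. The carbon of that group runs from C9 with a charge of 0.29 e at the reactant end of the path to C9 with a charge of 0.18 e at the transition state.

How far have the bonds come at the saddle point? Along the path the bonds change in one stage. The bond order of C6-C9 at the transition state, 0.56, is larger than that of C1-O4, 0.22. The calculation assigns the step a synchronicity of 0.58 at the transition state. C6-C9 has made 56% of its change in bond order at the transition state, and C1-O4 has made 23% of its change in bond order. The two forming bonds have made 39% of their change in bond order on average. The blind forecast that the transition state would be central does not hold: this is an early transition state.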